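Can you walk me through this step, atom by atom?

Gladly. Start with what sits at the reacting atoms in the drawing: `C[C@H:4](c1cccc([N+](=O)[O-])c1)[c:3]1[n:6][o:5][c:2](=O)[o:1]1>>C[C@H:4](c1cccc([N+](=O)[O-])c1)[N:6]=[C:3]=[O:1].O=[C:2]=[O:5]`. C4 is a stereocentre, and it bears a methyl group, a hydrogen, a phenyl ring with a nitro group in the meta position, and C3. The reactant `C[C@H:4](c1cccc([N+](=O)[O-])c1)[c:3]1[n:6][o:5][c:2](=O)[o:1]1` has a five-membered ring that runs from C3 through N6, O5 and C2 to O1 and back to C3. N6 is the ring nitrogen and is bound to O5, while O1 and O5 are the two ring oxygens. C2 lies between those two oxygens and carries a third oxygen outside the ring as a carbonyl group.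

The step drawn here, read from left to right, is a loss of carbon dioxide from a dioxazolone to an isocyanate (the Lossen type).

The product side holds two molecules: the isocyanate `C[C@@H:4]([N:6]=[C:3]=[O:1])c1cccc([N+](=O)[O-])c1` and carbon dioxide `O=[C:2]=[O:5]`. One bond is new, C4-N6, and three are gone. C4 passes from C3 to N6, and C4-C3 is lost. N6-O5 breaks, and C2-O1 breaks as well, which opens the ring and parts its atoms into two molecules. C3-O1 rises to a double bond. C3 ends with two neighbours, N6 and O1, and the chain from C4 runs through N6 and C3 to O1. O5-C2 also rises to a double bond. C2 ends with two neighbours as well, O5 and the former carbonyl oxygen.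

The geometries come from B3LYP-D3(BJ)/def2-SVP and stay the same at both levels; all energies are electronic energies in the gas phase; a reaction energy is the difference between the separate, relaxed molecules of the two sides. At B3LYP-D3(BJ)/def2-SVP this step's reaction energy is -40.9 kcal/mol; at B3LYP-D3(BJ)/def2-TZVP it is -45.1 kcal/mol: a shift of -4.2 kcal/mol. Among the 256 steps counted for this class, shifts run from -4.5 kcal/mol to -3.5 kcal/mol in eight cases of ten, with a median of -3.9 kcal/mol; this step, one of those counted, lies inside that span. Given a further step of the class, take 3.9 kcal/mol off its reaction energy at B3LYP-D3(BJ)/def2-SVP to estimate the one at B3LYP-D3(BJ)/def2-TZVP, with a margin of 0.6 kcal/mol (how far the span above reaches from its median); it is the shift's spread that the margin measures: how near either level comes to the true value is another matter. Applied to this step, the rule turns -40.9 kcal/mol into -44.8 kcal/mol (less 3.9 kcal/mol); the value computed at B3LYP-D3(BJ)/def2-TZVP is -45.1 kcal/mol, a gap of 0.3 kcal/mol, inside the margin.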